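On seeing `C[N:7]1[C:8](=[O:1])[C:6](=O)[C:9](Cl)=[C:3]1c1ccc([N+](=O)[O-])cc1>>C/[N:7]=[C:3](\c1ccc([N+](=O)[O-])cc1)[C:9](Cl)=[C:6]=O.[C-:8]#[O+:1]`, the forecaster thought of two very different bonds. The step drawn here, read from left to right, is a loss of carbon monoxide from a pyrrole-2,3-dione to an imidoylketene.

Read the drawing with me. You have a five-membered ring of N7, C8, C6, C9 and C3. N7 carries a methyl group, C8 and C6 each carry a carbonyl oxygen, C9 carries chlorine, and C3 carries a para-nitrophenyl ring. Which bonds must go? N7-C8 and C8-C6 break, and C8 leaves with O1 as carbon monoxide. What remains is an open chain with an imine at N7 and a ketene at C6: N7-C3 rises to a double bond, C6-C9 rises to a double bond, and C9-C3 drops to a single bond, while in the departing carbon monoxide C8-O1 rises to a triple bond.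

Now think along with the forecaster. What about N7-C8? The forecaster reasoned that this amide bond should resist stretching because the nitrogen lone pair would donate into the carbonyl. It expected N7-C8 to be only modestly lengthened at the transition state. And C8-C6? The forecaster judged this bond between two carbonyl carbons to be intrinsically weak. It expected C8-C6 to be much longer at the transition state. How high a barrier? The forecaster reasoned that the chlorine on C9 and the nitroaryl group on C3 should lower the barrier somewhat, and that the cost of disrupting the amide bond should still weigh on it. Where would the transition state sit? It expected a central position because substantial reorganisation should remain on the way to the open chain.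

Turn to the calculation, and start with the ring itself, where you find N7-C8 at 1.39 Å at the reactant end of the path and C8-C6 at 1.56 Å. The saddle point on the way out has a single imaginary frequency of 198i cm-1. What happens to the amide bond there? The optimised structure has N7-C8 at 2.17 Å at the transition state. The forecast of 1.55 Å for N7-C8 was 0.62 Å too short. And the bond between the carbonyl carbons? That structure has C8-C6 at 2.29 Å. The forecast of 2.10 Å for C8-C6 was 0.19 Å too short.

Next question: how far have the bonds come? Charges are IAO charges and bond orders are Wiberg bond orders in the IAO basis, at B3LYP-D3(BJ)/def2-SVP. The bond order of N7-C8 at the transition state, 0.26, and that of C8-C6, 0.22, are about the same. Around them the saddle point shows an N7-C3 bond order of 1.71 at the transition state, a C6-C9 bond order of 1.48 and a C8-O1 bond order of 2.36. N7-C8 has covered 78% of the way to its product bond order, and C8-C6 has covered 75% of the way to its product bond order. The two breaking bonds have made 76% of their change in bond order on average. Along the path the bonds change in one stage. The blind forecast that the transition state would be central does not hold: the transition state is late.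

What does all this cost? Energies are given in enthalpy at ωB97M-V/def2-TZVP//B3LYP-D3(BJ)/def2-SVP in the gas phase, unless something else is named, and a barrier is counted from the reactant at its lowest located minimum. The overall step carries a 31.7 kcal/mol reaction energy in enthalpy between the separate, relaxed molecules of the two sides at ωB97M-V/def2-TZVP//B3LYP-D3(BJ)/def2-SVP in the gas phase. And the climb to the saddle point? Keeping the structures of the saddle point and of the minima on both sides as B3LYP-D3(BJ)/def2-SVP gave them, the barrier in enthalpy above the reactant at its lowest located minimum in the gas phase is 46.9 kcal/mol at B3LYP-D3(BJ)/def2-SVP, 45.2 kcal/mol at B3LYP/6-31G(d), 41.8 kcal/mol at B3LYP-D3(BJ)/def2-TZVP, 50.5 kcal/mol at PBE0-D3(BJ)/def2-TZVP and 43.9 kcal/mol at ωB97M-V/def2-TZVP. The blind forecast of 32.0 kcal/mol for the barrier in enthalpy above the reactant at its lowest located minimum at ωB97M-V/def2-TZVP//B3LYP-D3(BJ)/def2-SVP in the gas phase was 11.9 kcal/mol too low.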